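Notes to self on `CN1[CH2:6][CH:1]=[C:5](C(F)F)[CH2:9]1>>Cn1[cH:6][cH:1][c:5](C(F)F)[cH:9]1.[H][H]`: the reacting carbons C6 and C9 are both ring methylene carbons, each bonded to the ring nitrogen, and that nitrogen bears a methyl group; C9 stands next to C5, the alkene carbon bearing the difluoromethyl group, and C6 stands next to C1, the alkene carbon bearing a lone hydrogen.

The step drawn here, read from left to right, is a loss of dihydrogen from a five-membered ring (a 1,4-elimination across the ring).

Left side: one molecule, a five-membered ring of one nitrogen and four carbons, with its double bond at C1-C5. Right side: two molecules, a pyrrole with the methyl group on nitrogen and the difluoromethyl group on C5, and dihydrogen. One bond forms, H6-H9, joining a hydrogen from C6 to a hydrogen from C9. Two bonds break: H6-C6 and C9-H9. Inside the ring, C6-C1 rises to a double bond, C5-C9 rises to a double bond, and C1-C5 drops to a single bond.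

The class is one in which one molecule becomes two; geometries, harmonic frequencies and energies are all computed at B3LYP-D3(BJ)/def2-SVP in the gas phase; for both reaction energies the reactant side's energy is taken off the product side's: a difference between the separate, relaxed molecules of the two sides. A correction of -7.7 kcal/mol leads from this step's reaction energy of 4.0 kcal/mol in electronic energy to -3.7 kcal/mol with zero-point energy. Zero-point energy is what vibrations hold even at absolute zero; one molecule ends as two, so some vibrations have turned into free motion, and the product side holds less zero-point energy. Over 8,144 computed steps of every class in which one molecule becomes two (up to 24 non-hydrogen atoms), the correction has a median of -3.8 kcal/mol, and four in five lie between -5.0 kcal/mol and -2.4 kcal/mol; a step of an unknown class can go by this: take 3.8 kcal/mol off its electronic reaction energy, give or take 1.4 kcal/mol. Counting this class alone, 210 steps give a median correction of -7.7 kcal/mol, four in five between -8.9 kcal/mol and -7.6 kcal/mol; this step lies inside that range. Knowing the class sharpens the estimate: take 7.7 kcal/mol off the electronic reaction energy of a further step to reach the one with zero-point energy, margin 1.2 kcal/mol, as far as that range reaches from the median; it is the correction's spread that the margin measures: how accurate the reaction energy is at this level is another matter. Worked on this step, the rule by the count of molecules gives 0.2 kcal/mol; computed: -3.7 kcal/mol; 3.9 kcal/mol apart, outside the count's margin of 1.4 kcal/mol. The class's rule on this step: 4.0 kcal/mol less 7.7 kcal/mol gives -3.7 kcal/mol, which is the computed value to the tenth; of the two the class's rule lands nearer.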